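`F[C:2]1=[CH:10][CH2:1][CH2:3][CH:11]=[CH:12]1.N#C/[CH:6]=[CH:9]\C#N`

Fluorine sits on C2 and a cyano group on each of C6 and C9 in the reaction `F[C:2]1=[CH:10][CH2:1][CH2:3][CH:11]=[CH:12]1.N#C/[CH:6]=[CH:9]\C#N>>F[c:2]1[cH:10][cH:1][cH:3][cH:11][cH:12]1.N#C[CH2:6][CH2:9]C#N`. As drawn, from left to right, this step is a transfer of two hydrogens from a dihydroarene to an alkene, drawn as one step. The molecule that supplies the hydrogens is `F[C:2]1=[CH:10][CH2:1][CH2:3][CH:11]=[CH:12]1`, a six-membered carbon ring with two double bonds, C2-C10 and C11-C12, joined through the single bond C12-C2. The remaining two ring atoms, C1 and C3, are bonded to each other, and each carries two hydrogens: H1 is one of the pair on C1, H3 one of the pair on C3. C1 is also bonded to C10, and C3 to C11. C2 carries no hydrogen, and its fluorine stands two ring bonds away from C1 and three from C3. The molecule that receives the hydrogens is `N#C/[CH:6]=[CH:9]\C#N`, an alkene drawn with its two cyano groups cis; C6 and C9 each carry one hydrogen and one cyano group, and C6-C9 is the double bond. Two bonds break, C1-H1 and C3-H3, and two form, H1-C6 and H3-C9. C6-C9 drops to a single bond. C1-C3, C1-C10, C3-C11 and C12-C2 gain double-bond character, while C2-C10 and C11-C12 cease to be localised double bonds. What is new on the one side is the benzene ring of `F[c:2]1[cH:10][cH:1][cH:3][cH:11][cH:12]1`, with one hydrogen each on C1 and C3 and the fluorine still on C2. What is new on the other side is the saturated chain of `N#C[CH2:6][CH2:9]C#N`, with two hydrogens and one cyano group on each of C6 and C9. On geometries from B3LYP-D3(BJ)/def2-SVP throughout: electronic energies in the gas phase, with barriers from the separated molecules. At M06-2X/def2-TZVP this step's barrier is 29.8 kcal/mol, at ωB97M-V/def2-TZVP 31.3 kcal/mol: a move by +1.5 kcal/mol. In its class, 32 steps computed alike, the same change comes to +1.3 kcal/mol in the median and to between +0.9 kcal/mol and +1.7 kcal/mol in eight of ten: this step lies inside that span. A next step of this class computed alike: its barrier at M06-2X/def2-TZVP plus the class's median, give or take 0.4 kcal/mol, is what to expect at ωB97M-V/def2-TZVP: it held in eight of ten or more of these steps. For this step the sum is 31.1 kcal/mol and the barrier at ωB97M-V/def2-TZVP 31.3 kcal/mol: 0.2 kcal/mol apart, within the allowance; taken as it is, the barrier at M06-2X/def2-TZVP misses that at ωB97M-V/def2-TZVP by 1.5 kcal/mol; this step is itself among the 32 steps counted.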